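Four computed paths begin from one pair of molecules, the dipole `C/[N+:9]([CH2-:1])=[CH:3]/C` and the imine `COC[N:7]=[CH2:6]`. The dipole has N9, which bears a methyl group, as its middle atom, flanked by two carbon ends: C1, a methylene end carrying the formal negative charge, and C3, which bears a methyl group and is joined to N9 by a double bond. The imine offers N7, which carries the methoxymethyl group, and C6, its methylene carbon. On every path two new bonds form, C3-N9 and C6-N7 each drop to a single bond, and a ring of five atoms closes around N7, N9, C1, C3 and C6.

The fork lies in which end of the dipole meets which end of the imine. On one branch, drawn as `C/[N+:9]([CH2-:1])=[CH:3]/C.COC[N:7]=[CH2:6]>>COC[N:7]1[CH2:1][N:9](C)[C@@H:3](C)[CH2:6]1`, C3-C6 forms and C1-N7 forms, giving `COCN1C[C@H](C)N(C)C1`; this branch takes the name carbon to substituted carbon. On the other, drawn as `C/[N+:9]([CH2-:1])=[CH:3]/C.COC[N:7]=[CH2:6]>>COC[N:7]1[C@@H:3](C)[N:9](C)[CH2:1][CH2:6]1`, C1-C6 forms and C3-N7 forms, giving `COC[N:7]1[CH2:6][CH2:1][N:9](C)[C@@H:3]1C`, and the name is carbon to unsubstituted carbon. Each branch is then split by shape: in the endo paths the methoxymethyl group on N7 points to the side of N9, and in the exo paths it points away from N9. That makes four paths and two products. How far have the forming bonds come at each transition state? How do the four barriers stand against one another, and what separates endo from exo on the unsubstituted branch?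

One convention comes in here: bond orders are Wiberg bond orders in the IAO basis, at B3LYP-D3(BJ)/def2-SVP. Taking the paths in turn, the calculation places C3-C6 at 2.24 Å and C1-N7 at 2.47 Å at the transition state of the endo carbon to substituted carbon path, and the two forming bonds have made 26% of their change in bond order on average. The same structure shows a synchronicity of 0.75 at the transition state of the endo carbon to substituted carbon path. Next comes C3-N7 at 2.57 Å and C1-C6 at 2.20 Å at the transition state of the exo carbon to unsubstituted carbon path, and the two forming bonds have made 26% of their change in bond order on average. That geometry has a synchronicity of 0.68 at the transition state of the exo carbon to unsubstituted carbon path. The endo structure on this branch has C3-N7 at 2.44 Å and C1-C6 at 2.25 Å at the transition state of the endo carbon to unsubstituted carbon path, and the two forming bonds have made 24% of their change in bond order on average. Alongside stands a synchronicity of 0.73 at the transition state of the endo carbon to unsubstituted carbon path. Back on the substituted branch, the exo structure has C3-C6 at 2.21 Å and C1-N7 at 2.55 Å at the transition state of the exo carbon to substituted carbon path, and the two forming bonds have made 25% of their change in bond order on average. Here the optimised geometry gives a synchronicity of 0.73 at the transition state of the exo carbon to substituted carbon path. The transition state is early in all four paths.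

With the geometries in hand, the energies can be set beside them. The level is ωB97M-V/def2-TZVP//B3LYP-D3(BJ)/def2-SVP in the gas phase, the energies are given in electronic energy and a barrier is counted from the separated molecules, unless something else is named. Placed on one scale, the four paths stand thus, in rising order of the barrier in electronic energy above the separated molecules at ωB97M-V/def2-TZVP//B3LYP-D3(BJ)/def2-SVP in the gas phase: the endo carbon to unsubstituted carbon path, -3.8 kcal/mol; the exo carbon to unsubstituted carbon path, -1.9 kcal/mol; the endo carbon to substituted carbon path, -0.8 kcal/mol, and the exo carbon to substituted carbon path, -0.4 kcal/mol, about the same. The series covers a range of 3.4 kcal/mol between the lowest and the highest value of the barrier in electronic energy above the separated molecules at ωB97M-V/def2-TZVP//B3LYP-D3(BJ)/def2-SVP in the gas phase in the series.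

The endo and exo paths on the unsubstituted branch can now be put directly against each other. The endo carbon to unsubstituted carbon path is favoured over the exo carbon to unsubstituted carbon path, of the paths computed. In numbers, the barrier in electronic energy above the separated molecules at ωB97M-V/def2-TZVP//B3LYP-D3(BJ)/def2-SVP in the gas phase of the endo carbon to unsubstituted carbon path lies 1.9 kcal/mol below that of the exo carbon to unsubstituted carbon path.

What of the two sides of each reaction, once the ring has closed? In rising order of the reaction energy in electronic energy between the separate, relaxed molecules of the two sides at ωB97M-V/def2-TZVP//B3LYP-D3(BJ)/def2-SVP in the gas phase: the endo carbon to unsubstituted carbon path, -64.5 kcal/mol, and the exo carbon to unsubstituted carbon path, -64.4 kcal/mol, and the endo carbon to substituted carbon path, -64.1 kcal/mol, and the exo carbon to substituted carbon path, -64.1 kcal/mol, about the same.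

A second set of barriers exists for the same pair of unsubstituted paths, and the calculation has a barrier on the endo carbon to unsubstituted carbon path of -7.4 kcal/mol in electronic energy above the separated molecules at B3LYP-D3(BJ)/def2-SVP in the gas phase, beside a barrier on the exo carbon to unsubstituted carbon path of -5.9 kcal/mol in electronic energy above the separated molecules at B3LYP-D3(BJ)/def2-SVP in the gas phase.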